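`C[c:1]1[n:5][n:2][cH:10][n:11][n:9]1.COC(=O)[CH:7]=[CH2:3]>>COC(=O)[C@@H:7]1[C@:1]2(C)[N:5]=[N:2][C@@H:10]([N:11]=[N:9]2)[CH2:3]1`

`C[c:1]1[n:5][n:2][cH:10][n:11][n:9]1.NC(=O)[CH:7]=[CH2:3]>>C[C@@:1]12[N:5]=[N:2][C@@H:10]([N:11]=[N:9]1)[CH2:3][C@H:7]2C(N)=O`

One class holds both reactions shown: taken from left to right as drawn, either one is a Diels-Alder reaction of an azine with an alkene or allene.

One change between the two drawings: the methoxycarbonyl member carries a methoxycarbonyl group on C7, and the carbamoyl member carries a carbamoyl group there. Left-hand side, both members: two molecules. One is the azine, its ring running C1, N5, N2, C10, N11, N9, with a methyl group on C1 and a hydrogen on C10. The other is the alkene, a C7-C3 double bond with the varied group on C7 and a methylene end at C3. Right-hand side, both members: one molecule, a bicyclic cage. C1 and C10 are its bridgeheads, joined by three two-atom bridges: N5 and N2, N9 and N11, C7 and C3. New on the right: C1-C7 and C10-C3, both single bonds. As drawn, nothing breaks apart. C7-C3 drops to a single bond. N5-N2 and N9-N11 each rise to a double bond. C1-N5, C1-N9, N2-C10 and N11-C10 each drop to a single bond. The varied group sits directly on C7, an atom whose bonds change: on the left on an alkene carbon, on the right on a cage carbon bonded to C1 and C3.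

Right-hand side less left-hand side, taken between the separate, relaxed molecules of the two sides: that is either member's reaction energy; the four numbers rest on the structures optimised in the gas phase; only the medium changes; the reaction energies stay electronic and at B3LYP-D3(BJ)/def2-SVP; a difference of 1.0 kcal/mol or less is too close to call; above that, the lower reaction energy is the more negative or less positive one.

Taken in the gas phase, the reaction energy is -21.0 kcal/mol in the methoxycarbonyl member's case and -22.9 kcal/mol in the carbamoyl member's: the carbamoyl member is lower in reaction energy by 1.9 kcal/mol.

In a conductor-like polarizable continuum model of acetonitrile the methoxycarbonyl member shows a reaction energy of -19.9 kcal/mol, the carbamoyl member one of -19.3 kcal/mol; with a difference of 0.6 kcal/mol no lower member is named.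

The difference, the carbamoyl member's reaction energy less the methoxycarbonyl member's, is itself a reaction energy: that of a formal exchange, the carbamoyl member's reaction run forwards and the methoxycarbonyl member's run backwards.

The step from the gas phase to the conductor-like model of acetonitrile changes the reaction energy of the methoxycarbonyl member by +1.1 kcal/mol and that of the carbamoyl member by +3.6 kcal/mol; with its sign, the difference is -1.9 kcal/mol before and +0.6 kcal/mol after the change, 2.5 kcal/mol apart.

Within the class (319 counted pairs from 277 reactions), the median shift of a reaction energy is 1.5 kcal/mol in size, the median change of a difference 0.7 kcal/mol; eight in ten differences change by 1.3 kcal/mol or less; a lower member can be named in the gas phase in 233 pairs: in the conductor-like model of acetonitrile the same member is lower in 207, the other in none, and the call is too close in 26; this pair was itself counted for the class.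

For one more pair from the class, the difference in the gas phase is kept as the estimate in the conductor-like model of acetonitrile, with 1.3 kcal/mol either way covering eight cases out of ten; of the 233 ranked pairs the ranking survives in 207; one reaction energy alone shifts by 1.5 kcal/mol in the median, at least double the 0.7 kcal/mol of a difference; the accuracy of the continuum model is not what these counts test.

This pair: a change of 2.5 kcal/mol in the difference, outside the 1.3 kcal/mol that covers eight pairs in ten; and a ranking is possible in the gas phase (the carbamoyl member lower) but not in the conductor-like model of acetonitrile.

How often such an estimate holds was counted on some computed cases of the class; for further cases it may hold less often.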